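Which groups sit on the reacting atoms? The step as drawn is `[CH2:10]=[CH:2][O-:9].C[C:5](=[CH2:6])[C:1](=O)[N:3](C)C>>C/[C:5]([CH2:6][CH2:10][CH:2]=[O:9])=[C:1](\[O-])[N:3](C)C`. On the left C10 is a methylene end, joined by its double bond to C2, and C2 carries O9, the oxygen with the formal negative charge. In the other partner C6 is likewise a methylene end, double-bonded to C5. C5 bears a methyl group and also C1, the carbon of the dimethylamide group, with N3 on it.

What must change between the two sides? C10-C6 forms, the one new bond of the drawing. C10-C2 drops to a single bond and C2-O9 gains double-bond character. C6-C5 drops to a single bond and C5-C1 rises to a double bond. The bond from C1 to its oxygen drops to a single bond, and the formal negative charge ends on that oxygen. The step drawn here, read from left to right, is a Michael addition of an enolate or phenolate through carbon.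

How hard should this be, judged from the structures alone? The forecaster judged the enolate a reactive partner at C10. It reasoned that C6 would be only a weak target. The forecaster thought the amide nitrogen would donate into the carbonyl, and it argued that the methyl group on C5 would weaken C6 further. The forecaster expected a barrier above that of an ester or ketone acceptor. It assumed that the polar medium would keep charge localization from inflating it.

And the balance between the two sides? The forecaster reasoned that the new carbon-carbon bond would strongly favour the product. It expected the charge to move from a well-stabilised aldehyde enolate to a much less stabilised amide enolate, and it thought this would cost energy. The forecaster concluded that these effects would largely cancel, and that the addition would end downhill.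

How high is the saddle point, then? What follows is electronic energy at ωB97M-V/def2-TZVP on geometries from B3LYP-D3(BJ)/ma-def2-SVP (with p functions on hydrogen) in a conductor-like polarizable continuum model of dimethyl sulfoxide wherever nothing else is named, with each barrier counted from the separated molecules; the geometries were optimised in that medium too. In the calculation the step faces an 18.6 kcal/mol barrier in electronic energy above the separated molecules at ωB97M-V/def2-TZVP//B3LYP-D3(BJ)/ma-def2-SVP (with p functions on hydrogen) in a conductor-like polarizable continuum model of dimethyl sulfoxide. The blind forecast of 13.0 kcal/mol for the barrier in electronic energy above the separated molecules at ωB97M-V/def2-TZVP//B3LYP-D3(BJ)/ma-def2-SVP (with p functions on hydrogen) in a conductor-like polarizable continuum model of dimethyl sulfoxide lies 5.6 kcal/mol under the calculated value.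

From where is that climb counted? The same saddle point also shows a 21.7 kcal/mol barrier in electronic energy above the complex of the two partners at ωB97M-V/def2-TZVP//B3LYP-D3(BJ)/ma-def2-SVP (with p functions on hydrogen) in a conductor-like polarizable continuum model of dimethyl sulfoxide.

What do other levels make of the same geometries? The barrier in electronic energy above the separated molecules in a conductor-like polarizable continuum model of dimethyl sulfoxide, always with the saddle point and the minima on both sides as optimised at B3LYP-D3(BJ)/ma-def2-SVP (with p functions on hydrogen), comes to 14.0 kcal/mol at B3LYP-D3(BJ)/ma-def2-SVP (with p functions on hydrogen), 14.8 kcal/mol at B3LYP-D3(BJ)/def2-TZVP, 16.6 kcal/mol at M06-2X/def2-TZVP, 12.7 kcal/mol at PBE0-D3(BJ)/def2-TZVP and 18.6 kcal/mol at ωB97M-V/def2-TZVP.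

Where does the step lead? The step ends with a reaction energy of 1.2 kcal/mol in electronic energy between the minima at the two ends of the path at ωB97M-V/def2-TZVP//B3LYP-D3(BJ)/ma-def2-SVP (with p functions on hydrogen) in a conductor-like polarizable continuum model of dimethyl sulfoxide. The path also has a reaction energy of 3.5 kcal/mol in electronic energy between the minima at the two ends of the path at B3LYP-D3(BJ)/ma-def2-SVP (with p functions on hydrogen) in a conductor-like polarizable continuum model of dimethyl sulfoxide. The two sides have a reaction energy of -1.9 kcal/mol in electronic energy between the separate, relaxed molecules of the two sides at ωB97M-V/def2-TZVP//B3LYP-D3(BJ)/ma-def2-SVP (with p functions on hydrogen) in a conductor-like polarizable continuum model of dimethyl sulfoxide. The blind forecast of -6.0 kcal/mol for the reaction energy in electronic energy between the separate, relaxed molecules of the two sides at ωB97M-V/def2-TZVP//B3LYP-D3(BJ)/ma-def2-SVP (with p functions on hydrogen) in a conductor-like polarizable continuum model of dimethyl sulfoxide lies 4.1 kcal/mol under the calculated value.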